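Let us read the drawing before anything else. The reactant is `C=[C:3]([O:4]C)/[C:6](N)=[CH:2]\N`. Look at the four labelled atoms. C3 carries the methoxy oxygen O4 and a terminal methylene group. C6 sits next to it, bears an amino group, and is drawn with a double bond to C2. C2 carries a hydrogen and the second amino group.

What has to change? The full step reads `C=[C:3]([O:4]C)/[C:6](N)=[CH:2]\N>>C=[C:3]=[C:6](N)[C@@H:2](N)[O:4]C`. Between reactant and product C3-O4 breaks and C2-O4 forms. C6-C2 drops to a single bond, and C3-C6 rises to a double bond. C3 now holds two double bonds, and C2 has four different neighbours. At the saddle point the reacting atoms form a ring of four atoms.

Is there a fork, then? Both channels change the same bonds. Channel 2 goes to `C=[C:3]=[C:6](N)[C@@H:2](N)[O:4]C`, with a descriptor at C2, and channel 1 goes to `C=C=C(N)C(N)OC`, written without one. The two channels are one and the same reaction, which gives both enantiomers, and any gap between their numbers comes only from the shapes of the structures computed, not from the hand or stereo mark drawn.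

What would one say from the structures alone? The forecaster reasoned, mistakenly, that the channels should differ only in the side of C2 at which the oxygen arrives; that side decides which enantiomer forms, but does not set the channels apart. It reasoned that a flat reactant would offer two equivalent sides, so that the two saddle points would be mirror images of equal energy. The forecaster thought that only a slight twist of the reactant and the direction of the methyl group could split them. It expected the bridging arrangement to look much alike on either side, and it expected the methyl group to turn aside where needed. The two barriers should therefore coincide, with only a small residual difference.

Now you need energies, and a convention for them: unless something else is named, an energy here is an electronic energy at B3LYP-D3/TZVP in the gas phase, and a barrier is counted from the reactant as the data set optimised it on its own. The energies are the RGD1 data set's own, at B3LYP-D3/TZVP; the set assigned each saddle point to its reaction with a trained classifier and reports no path followed from any of them at a DFT level; bond orders and charges are ours, at B3LYP-D3(BJ)/def2-SVP on the data set's geometries.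

How do the two barriers stand? On the two barriers: the blind forecast that the two barriers would come out about the same does not hold for the structures computed: the barrier in electronic energy at B3LYP-D3/TZVP in the gas phase (above the reactant as the data set optimised it on its own) on channel 1, 73.6 kcal/mol, is higher than that on channel 2, 71.1 kcal/mol. Mirror images do have equal energies, so these two saddle points are not mirror images but differ in shape. On the gap between them: the blind forecast of 0.5 kcal/mol for the gap between the two barriers in electronic energy at B3LYP-D3/TZVP in the gas phase (above the reactant as the data set optimised it on its own) came out 2.0 kcal/mol too small. The calculation gives the gap directly: the barrier in electronic energy at B3LYP-D3/TZVP in the gas phase (above the reactant as the data set optimised it on its own) of channel 2 lies 2.5 kcal/mol below that of channel 1. By these numbers channel 2 has a lower saddle point than channel 1, of the channels that the data set holds from this reactant, but that is not a choice between products.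

Do the two product sides differ in energy? The calculation finds that the reaction energy in electronic energy at B3LYP-D3/TZVP in the gas phase (between the molecules of the two sides, each as the data set optimised it on its own) on channel 1, 16.6 kcal/mol, and that on channel 2, 16.6 kcal/mol, are about the same.

Next you look inside the two saddle points. A word on the quantities: the bond orders are of Wiberg's kind, in the IAO basis and the charges are IAO charges, at B3LYP-D3(BJ)/def2-SVP on the data set's geometries. What do the channels share? According to the calculation, the two channels are about the same in the mean share of their change in bond order that the two forming and breaking bonds have made and the charge on C3, all at the transition state. On position, the transition state is central in both channels. On the two bonds to O4: at the transition state of channel 2, C3-O4 is further along than C2-O4, and C3-O4 is further along than C2-O4 at the transition state of channel 1.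

In what do they differ? One measure is how evenly the bonds change, and the calculation finds that the synchronicity at the transition state of channel 2, 0.69, is larger than that at the transition state of channel 1, 0.59. Another is the charge on the carbon that receives the oxygen, where the charge on C2 at the transition state of channel 1, 0.11 e, is more negative than that at the transition state of channel 2, 0.14 e. And the migrating oxygen itself? Here the calculation finds that the charge on O4 at the transition state of channel 2, -0.52 e, is more positive than that at the transition state of channel 1, -0.59 e.

Which charge on O4 goes with which barrier?

In this pair the lower barrier in electronic energy at B3LYP-D3/TZVP in the gas phase goes with the less negative charge on O4 at the transition state.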